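`c1cncc([B:3](c2cccnc2)[CH2:8][C:5]#[N:1])c1`

Student: How high is the barrier for this boron shift, and how much does the number depend on the level of theory?

Tutor: The bonds to watch are B3-N1 and B3-C8, in this step: `c1cncc([B:3](c2cccnc2)[CH2:8][C:5]#[N:1])c1>>c1cncc([B:3](c2cccnc2)[N:1]=[C:5]=[CH2:8])c1`. B3-N1 forms. B3-C8 breaks. Read the left side atom by atom. B3 carries two pyridine rings and the methylene carbon C8; C8 is joined to C5, and C5 is triple-bonded to N1, which completes the cyano group. On the right side B3 still carries both rings, but its third neighbour is N1, and C5 stands between N1 and C8 with a double bond to each. So C8-C5 rises to a double bond, while C5-N1 is drawn triple on the left and double on the right.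

As drawn, from left to right, this step is a 1,3 shift of boron from carbon to nitrogen in alpha-boryl nitriles.

The saddle point and the minima on both sides were optimised at B3LYP-D3(BJ)/def2-SVP. The two other levels, B3LYP/6-31G(d) and M06-2X/6-31G(d), are single points on those geometries. That leaves three open questions. Which way does each of the two other levels shift the barrier, and by how much? What is the barrier at each level? And what does each level give for the energy between the two ends of the step?

Energies are given in electronic energy at B3LYP-D3(BJ)/def2-SVP in the gas phase and a barrier is counted from the reactant at its lowest located minimum, unless something else is named.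

Take the shifts one level at a time. Beginning with the level named first, set against B3LYP-D3(BJ)/def2-SVP, B3LYP/6-31G(d)//B3LYP-D3(BJ)/def2-SVP raises the barrier, counted from the reactant at its lowest located minimum, by 1.5 kcal/mol; both barriers are in electronic energy in the gas phase. Turning to the other single-point level, set against B3LYP-D3(BJ)/def2-SVP, M06-2X/6-31G(d)//B3LYP-D3(BJ)/def2-SVP lowers the barrier, counted from the reactant at its lowest located minimum, by 3.4 kcal/mol; both barriers are in electronic energy in the gas phase.

As for the barriers themselves, on the geometries optimised at B3LYP-D3(BJ)/def2-SVP, the saddle point's and those of the minima on both sides, the barrier in electronic energy above the reactant at its lowest located minimum in the gas phase comes to 28.1 kcal/mol at B3LYP-D3(BJ)/def2-SVP, 29.6 kcal/mol at B3LYP/6-31G(d) and 24.7 kcal/mol at M06-2X/6-31G(d).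

Now the two ends of the step. Between them the calculation has a -7.4 kcal/mol reaction energy between the reactant and the product, each at its lowest located minimum, in electronic energy at B3LYP-D3(BJ)/def2-SVP in the gas phase. Next comes a -5.4 kcal/mol reaction energy between the reactant and the product, each at its lowest located minimum, in electronic energy at B3LYP/6-31G(d)//B3LYP-D3(BJ)/def2-SVP in the gas phase. The remaining level carries a -1.4 kcal/mol reaction energy between the reactant and the product, each at its lowest located minimum, in electronic energy at M06-2X/6-31G(d)//B3LYP-D3(BJ)/def2-SVP in the gas phase.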